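`C/[C:4](c1ccc(Cl)cc1)=[S+:2]\[O-:3].C[C:6]#[C:8]Br>>C[C@@:4]1(c2ccc(Cl)cc2)[S:2][O:3][C:6](C)=[C:8]1Br`

`C/[C:4](c1c(F)c(F)c(F)c(F)c1F)=[S+:2]\[O-:3].C[C:6]#[C:8]Br>>C[C@@:4]1(c2c(F)c(F)c(F)c(F)c2F)[S:2][O:3][C:6](C)=[C:8]1Br`

The two reactions drawn here belong to one class: read from left to right, each is a 1,3-dipolar cycloaddition of a sulfine (a thiocarbonyl oxide) to an alkyne.

The single change between the two structures lies in the aryl ring on C4: the 4-chlorophenyl member carries one chlorine on that ring, on the carbon opposite the point of attachment, and the pentafluorophenyl member carries fluorine on all five free ring positions. This group is bonded directly to C4, an atom that gains a bond in the reaction. The rest of the drawing is common to both members. In the sulfine, C4 is doubly bonded to S2 and also bears a methyl group; S2 carries a formal positive charge, and O3, bonded to S2, carries a formal negative charge. The alkyne partner is the same molecule in both reactions: C6 bears a methyl group, C8 bears bromine, and a triple bond joins these two carbons. Two bonds form, C4-C8 and O3-C6, and no bond breaks as drawn. The C4-S2 double bond drops to a single bond, and the C8-C6 triple bond becomes a double bond. Each product is a neutral five-membered ring that runs through C4, S2, O3, C6 and C8 in that order. C6 retains its methyl group and C8 its bromine. C4 is now a saturated ring carbon bearing the methyl and aryl groups, drawn as a stereocentre.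

Gaps of 1.0 kcal/mol or less are left uncalled; the barriers are told in electronic energy, in the gas phase; for either member a barrier is the height above the separated molecules; the energies at both levels rest on the geometries optimised at B3LYP-D3(BJ)/def2-SVP. For the 4-chlorophenyl member the barrier at M06-2X/def2-TZVP is 21.7 kcal/mol, for the pentafluorophenyl member it is 23.4 kcal/mol: the 4-chlorophenyl member has the lower one, by 1.7 kcal/mol. The barriers at ωB97M-V/def2-TZVP are 19.9 kcal/mol for the 4-chlorophenyl member and 21.8 kcal/mol for the pentafluorophenyl member: the 4-chlorophenyl member has the lower one, by 1.9 kcal/mol. The 4-chlorophenyl member's barrier moves by -1.8 kcal/mol from M06-2X/def2-TZVP to ωB97M-V/def2-TZVP, the pentafluorophenyl member's by -1.6 kcal/mol; the gap, the pentafluorophenyl member's barrier less the 4-chlorophenyl member's, goes from +1.7 kcal/mol to +1.9 kcal/mol: a move of 0.2 kcal/mol. Taking the counted pairs of the class together, 566 pairs of 461 reactions, barriers move by 0.6 kcal/mol in the median, gaps by 0.2 kcal/mol, each taken without its sign; in eight of ten pairs the gap moves by 0.5 kcal/mol at most; of the 259 pairs whose gap is called at M06-2X/def2-TZVP, the order is kept at ωB97M-V/def2-TZVP by 251, turned round by none and too close to call for 8; the count holds this pair too. Where a further pair of the class comes in, the gap at M06-2X/def2-TZVP carries over to ωB97M-V/def2-TZVP as it is, within 0.5 kcal/mol in eight cases of ten; the barriers themselves move at least twice as far: 0.6 kcal/mol in the median against 0.2 kcal/mol; what is counted is how the change of level carries through a pair, not the error of either level. With 0.2 kcal/mol, the move of this pair's gap lies within the 0.5 kcal/mol that eight of ten keep; the pair's order holds: the 4-chlorophenyl member has the lower barrier at M06-2X/def2-TZVP and at ωB97M-V/def2-TZVP.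

How often such an estimate holds was counted on some computed cases of the class; for further cases it may hold less often.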